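Start with what the forecaster could see, and what it could not. It had the drawn structures, the list of bonds that change, the method and the question. It had no number from the calculation. You are in the same position for a moment, so look at the drawing: `C[C:7]#[N+:8][CH2-:6].CO/[CH:1]=[CH:2]/C=O>>CO[C@@H:1]1[CH2:6][N:8]=[C:7](C)[C@H:2]1C=O`.

Who are the two molecules? To settle the names, partner A is `[CH2-:6][N+:8]#[C:7]C`, which bears C6, C7 and N8, and partner B is `CO/[CH:1]=[CH:2]/C=O`, which bears C1 and C2. In partner A the methylene carbon C6 carries the formal negative charge, N8 the formal positive charge, and C7 carries a methyl group. In partner B the carbon C1 bears the methoxy group and C2 bears the aldehyde group. C6-C1 forms and C7-C2 forms, so a five-membered ring closes in the product `CO[C@@H]1CN=C(C)[C@H]1C=O`.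

Now the forecast. The forecaster reasoned that C6 would be the strongly nucleophilic end of partner A, which is probably mistaken, as the more nucleophilic end of a simple nitrile ylide is usually the nitrile carbon, here C7. It reasoned that C1 should be the natural place of attack, since charge pushed onto C2 could spread onto the aldehyde oxygen. The methoxy group was expected to work against this, but the forecaster judged that the aldehyde would outweigh it. From there it expected C6-C1 to be the short contact at the transition state and C7-C2 to be the long one. The barrier was expected to stay low, since the forecaster thought the ylide to be high in energy and the alkene to be activated. It reasoned that starting from the complex should already have paid part of the cost of bringing two molecules together. With both new bonds still long, the forecaster expected an early transition state.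

What does the optimised saddle point look like? It has the aldehyde carbonyl group s-trans to the reacting double bond, and for the bond at the methyl-bearing carbon it shows a C7-C2 distance of 2.49 Å at the transition state. On that distance, the forecast of 2.80 Å for C7-C2 came out 0.31 Å too long. The other new bond comes in with a C6-C1 distance of 2.42 Å. The forecast of 2.20 Å for C6-C1 came out 0.22 Å too short.

How far have the bonds come? One convention is needed here: the charges are IAO charges and the bond orders are of Wiberg's kind, in the IAO basis, at B3LYP-D3(BJ)/def2-SVP. By that measure, C7-C2 has made 15% of its change in bond order at the transition state, and C6-C1 has made 30% of its change in bond order. As to where the saddle point lies along the path, the blind forecast that the transition state would be early holds: the transition state is early.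

How high is the climb? Before any energy, note that what follows is free energy (harmonic, 1 atm) at ωB97M-V/def2-TZVP on geometries from B3LYP-D3(BJ)/def2-SVP in the gas phase wherever nothing else is named, with each barrier counted from the complex of the two partners. The calculation arrives at a barrier of 9.8 kcal/mol in free energy (harmonic, 1 atm) above the complex of the two partners at ωB97M-V/def2-TZVP//B3LYP-D3(BJ)/def2-SVP in the gas phase. For the height, then: the blind forecast of 12.0 kcal/mol for the barrier in free energy (harmonic, 1 atm) above the complex of the two partners at ωB97M-V/def2-TZVP//B3LYP-D3(BJ)/def2-SVP in the gas phase came out 2.2 kcal/mol too high.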